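Start on the left of this reaction: `CC[C@@:3]1(c2cc(F)cc(F)c2)[CH2:7][C:4](=O)[O:6]1>>CC[C:3](c1cc(F)cc(F)c1)=[O:6].O=[C:4]=[CH2:7]`. The ring of the left-hand molecule has four atoms. C3 carries an ethyl group and a difluorophenyl ring, and it is bonded to O6 and to C7. C7 is a methylene group standing between C3 and C4. C4 carries the carbonyl oxygen and is bonded to O6. Now read across to the right. C7-C3 and O6-C4 break, C3-O6 rises to a double bond, and C7-C4 rises to a double bond. As drawn, from left to right, this step is a [2+2] cycloreversion of a beta-lactone to a ketene and a carbonyl compound.

What, then, is the barrier of this step? Is it one number? And if you can quote several, what separates them? You need a convention before any figure: energies are given in electronic energy at ωB97M-V/def2-TZVP//B3LYP-D3(BJ)/def2-SVP in the gas phase, unless something else is named, and a barrier is counted from the reactant at its lowest located minimum. On that footing, the step has a barrier in electronic energy above the reactant at its lowest located minimum at ωB97M-V/def2-TZVP//B3LYP-D3(BJ)/def2-SVP in the gas phase that comes to 55.7 kcal/mol.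

Is that the number to quote? Let us walk through the other kinds of energy, one at a time. Zero-point energy is the vibrational energy a molecule keeps even in its lowest state. Include it, and the step has a barrier in electronic energy with zero-point energy above the reactant at its lowest located minimum at ωB97M-V/def2-TZVP//B3LYP-D3(BJ)/def2-SVP in the gas phase that comes to 53.0 kcal/mol. What about enthalpy? Here you find a barrier in enthalpy above the reactant at its lowest located minimum at ωB97M-V/def2-TZVP//B3LYP-D3(BJ)/def2-SVP in the gas phase that comes to 53.4 kcal/mol. And free energy? The calculation arrives at a barrier in free energy (harmonic, 1 atm) above the reactant at its lowest located minimum at ωB97M-V/def2-TZVP//B3LYP-D3(BJ)/def2-SVP in the gas phase that comes to 52.6 kcal/mol.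

The low modes are your next choice. Treated after Grimme, they give a barrier in free energy (low modes after Grimme, 1 atm) above the reactant at its lowest located minimum at ωB97M-V/def2-TZVP//B3LYP-D3(BJ)/def2-SVP in the gas phase that comes to 52.6 kcal/mol. Then comes the standard state, and with the harmonic treatment you read a barrier in free energy (harmonic, 1 M) above the reactant at its lowest located minimum at ωB97M-V/def2-TZVP//B3LYP-D3(BJ)/def2-SVP in the gas phase that comes to 52.6 kcal/mol. Make both choices at once, and the step has a barrier in free energy (low modes after Grimme, 1 M) above the reactant at its lowest located minimum at ωB97M-V/def2-TZVP//B3LYP-D3(BJ)/def2-SVP in the gas phase that comes to 52.6 kcal/mol.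

Where does the step lead from here? The path has a reaction energy of 22.8 kcal/mol in electronic energy between the minima at the two ends of the path at B3LYP-D3(BJ)/def2-SVP in the gas phase. The step has a reaction energy of 25.4 kcal/mol in electronic energy between the minima at the two ends of the path at ωB97M-V/def2-TZVP//B3LYP-D3(BJ)/def2-SVP in the gas phase.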